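On the left of `C[C:8](=[C:3](N)N)[C:7](C)(C)[NH2:2]>>C[C:8]([C:3](N)(N)[NH2:2])=[C:7](C)C`, two amino groups sit on C3, one methyl group sits on C8, and C7 bears two methyl groups and the amino group of N2. C3 and C8 are joined by the double bond of the reactant, and C7 is joined to C8 by a single bond, so the three carbons form a chain with C8 in the middle. The alkene end of that chain carries the two amino groups, and the saturated end carries the third amino group of the molecule. None of the three carbons bears a hydrogen, and N2 bears two. One molecule stands on each side of the arrow, and the two structures are isomers: this step has no second partner.

The steps of its class are taken from two public data sets and computed anew: those in which the same pattern of bonds between the same elements forms, breaks and changes in order.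

In this step the nitrogen N2 leaves C7 and ends on C3. The bond C7-N2 breaks, and the new bond C3-N2 forms. The bond C3-C8 drops to a single bond, and the bond C7-C8 rises to a double bond. At the saddle point the reacting atoms N2, C3, C8 and C7 form a ring of four atoms. The two hydrogens of N2 stay on that nitrogen, the two other amino groups stay on C3, and the three methyl groups stay on their carbons. C8 is bonded to both C3 and C7 on each side of the arrow. New in `C[C:7](C)=[C:8](C)[C:3](N)(N)[NH2:2]` are an alkene between C7 and C8, with two methyl groups on C7 and one on C8, and a saturated C3 that bears three amino groups.

The geometries come from B3LYP-D3(BJ)/def2-SVP; the barriers, electronic energies in the gas phase, count from the minimum at the reactant end of the path.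

-0.1 kcal/mol: by so much this step's barrier moves from B3LYP/def2-SVP, 75.4 kcal/mol, to B3LYP-D3(BJ)/def2-SVP, 75.3 kcal/mol.

Among the 181 steps of its class computed alike the median move is -0.4 kcal/mol; between -1.1 kcal/mol and +0.1 kcal/mol lie eight of ten: this step lies inside that span.

Between B3LYP/def2-SVP and B3LYP-D3(BJ)/def2-SVP the class's median move is small, -0.4 kcal/mol: on a next step of this class computed alike it is the allowance that counts: 0.7 kcal/mol around the barrier at B3LYP/def2-SVP with the median added, as in eight of ten or more of these steps.

This step's own sum, 75.0 kcal/mol, misses its barrier at B3LYP-D3(BJ)/def2-SVP by 0.3 kcal/mol: within the allowance; taken as it is, the barrier at B3LYP/def2-SVP misses that at B3LYP-D3(BJ)/def2-SVP by 0.1 kcal/mol; this step is one of the 181 steps counted.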